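What has to be known first? The structures, and nothing else: `c1(C2CC2)nnc(-c2nc(c(nc2N)N2CCN([C@H](C2)CC)C2CCN(CC2)C(=O)c2c(N)n[c:8]([Cl:6])cc2)Cl)o1.C[S-:9]>>c1(N2CCN([C@H](C2)CC)C2CCN(CC2)C(=O)c2cc[c:8]([S:9]C)nc2N)nc(c(nc1Cl)-c1oc(nn1)C1CC1)N.[Cl-:6]`. How well could the ring hold an incoming negative charge? The forecaster reasoned that the ring nitrogen beside C8 could take up that charge. It thought the amide carbonyl para to C8 should help to spread the charge, though that group might be twisted. The amino group meta to C8 was thought to deactivate the ring only mildly.

What would the anion have to give up? The forecaster argued that the bare anion would be strongly bound to the substrate through polar contacts in the gas phase. It reasoned that those contacts would be partly lost as charge moved into the ring, and that this loss would raise the barrier. Against this, it expected the activated ring to keep the charge well delocalised. And the two changing bonds? The forecaster expected C8-S9 to be largely formed at the highest point, but stretched beyond its final length. It expected C8-Cl6 to be lengthened, with the expulsion of chloride not far advanced.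

What exactly is being asked about? The drawing shows an attack by an anion at an aromatic carbon that bears a halogen.

What does the calculation rest on? Behind both geometries and energies stands OrbMol v2 (a neural network potential). The zero is the partners' complex, with gas-phase electronic energy.

How high is the climb? It comes out as a 27.5 kcal/mol barrier. The blind guess of 19.0 kcal/mol for the barrier turned out 8.5 kcal/mol too low. And what of the energy of the whole step? The computation yields a reaction energy of -31.1 kcal/mol from start to end of the path, where the products lie together as one complex. Just one starting conformer and arrangement of the partners was followed.

The bonds need a definition of terms: the charges and the Wiberg bond orders come from GFN2-xTB. Which distance belongs to the new bond in the product? The optimised structure shows C8-S9 of length 1.77 Å at the path's product end. What does the saddle point show for the same pair of atoms? It has a C8-S9 length of 2.59 Å in the transition structure. The guess of 2.20 Å for C8-S9 proved 0.39 Å too short. The same picture carries a bond order of 0.22 for C8-S9.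

That leaves C8-Cl6, the bond that breaks. What is its measure in the reactant? The computed structure has C8-Cl6 measuring 1.75 Å at the reactant end. And at the transition state? The computation returns a bond order of 0.93 for C8-Cl6 at the transition state, beside C8-Cl6 measuring 1.77 Å at the saddle point. The guess of 2.00 Å for C8-Cl6 ended up 0.23 Å too long. The potential imitates ωB97M-V/def2-TZVPD. To match DFT on like steps, the energy of the saddle point was lowered by three tenths of a kcal/mol.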